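A: Which bonds change when the isopropyl radical meets this substrate, and how high does the barrier lie?

B: Begin with the groups on the reacting atoms, in the step as drawn: `C[C@@H]1CC[C@@H]2[C@]34O[C@](C)(CC[C@@H]13)O[C@H]4OC(=O)[C:1]2=[CH2:9].C[CH:2]C>>C[C@@H]1CC[C@@H]2[C@]34O[C@](C)(CC[C@@H]13)O[C@H]4OC(=O)[C:1]2[CH2:9][CH:2](C)C`. On the left, C9 is a methylene end, carrying two hydrogens and a double bond to C1. C1 carries the carbonyl group of a cyclic ester and a ring carbon that bears one hydrogen. C2 is the radical carbon, with two methyl groups and one hydrogen. On the right, C9-C2 forms, C9-C1 turns into a single bond, and C1 is the radical carbon. The step is an attack of a carbon radical at the methylene carbon of an alkene that bears a carbonyl group.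

Two questions come straight from this drawing. How far apart are C9 and C2 at the transition state, and how long is C9-C1 there? The transition state has C9-C2 at 2.36 Å at the saddle point, beside C9-C1 at 1.35 Å at the saddle point. The double bond as drawn comes with a C9-C1 distance of 1.33 Å at the start of the path. Across the arrow, the calculation places C9-C1 measuring 1.49 Å at the product end, beside C9-C2 measuring 1.54 Å at the path's end.

Now the energy: how high is the climb to that transition state, and where does the step finish? For everything that comes next, barriers start from the two partners' complex, in gas-phase electronic energy. The energies and coordinates were produced by a neural network potential, OrbMol v2. The climb itself is a barrier that comes to 3.5 kcal/mol. The step closes with a -30.7 kcal/mol reaction energy from the first minimum to the last. A single conformer and arrangement of the partners was followed, and a lower one may exist. The potential approximates ωB97M-V/def2-TZVPD.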